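Here is the step on the board: `C[C:4](C)=[O+:5][O-:8].CC(C)[OH:6]>>CC(C)[O:6][C:4](C)(C)[O:5][OH:8]`. As drawn, from left to right, this step is an addition of the O-H bond of a single water or alcohol molecule across a carbonyl oxide, computed in the gas phase. Which bonds have to be made and broken? C4-O6 and O8-H6 form, and O6-H6 breaks, with H6 passing from O6 to O8. C4-O5 drops to a single bond. What do you have on the left? One molecule is acetone oxide: C4 carries two methyl groups and a double bond to O5, which bears the positive formal charge, and O5 is joined to O8, which bears the negative one. The other is isopropanol, where O6 carries H6 and an isopropyl group. And on the right? You have one neutral molecule, a hydroperoxide. C4 has four neighbours there: its two methyl groups, O5, and O6, which links it to the isopropyl group. The former H6 sits on O8, at the end of the chain from C4 through O5. All energies are electronic energies in the gas phase; only the level of the energy changes: the geometries are those of B3LYP-D3(BJ)/def2-SVP; reaction energies are differences between the separate, relaxed molecules of the two sides. At B3LYP-D3(BJ)/def2-SVP this step's reaction energy is -42.3 kcal/mol; at B3LYP-D3(BJ)/def2-TZVP it is -34.8 kcal/mol: the reaction energy shifts by +7.5 kcal/mol. Among the 95 steps counted for this class, the median shift is +8.8 kcal/mol, with eight of ten between +6.6 kcal/mol and +10.3 kcal/mol; this step, one of those counted, lies inside that span. Given a further step of the class, its reaction energy at B3LYP-D3(BJ)/def2-SVP plus 8.8 kcal/mol stands for the one at B3LYP-D3(BJ)/def2-TZVP, allowing 2.2 kcal/mol (how far the span above reaches from its median); it is the shift's spread that the margin measures: how near either level comes to the true value is another matter. On this step: -42.3 kcal/mol plus 8.8 kcal/mol gives -33.5 kcal/mol; the value computed at B3LYP-D3(BJ)/def2-TZVP is -34.8 kcal/mol; the difference, 1.3 kcal/mol, is inside the margin.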